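`COC(=O)[C:1]#[C:5][CH2:9][O:2][CH:7]=[CH2:8]`

C8-C1 has to be made and O2-C9 has to be broken, in `COC(=O)[C:1]#[C:5][CH2:9][O:2][CH:7]=[CH2:8]>>COC(=O)[C:1]([CH2:8][CH:7]=[O:2])=[C:5]=[CH2:9]`. As drawn, from left to right, this step is a propargyl Claisen-type [3,3]-sigmatropic rearrangement to an allene.

Notes for later, reactant side. It is an open chain with no ring as drawn. C1 and C5 are the two alkyne carbons, joined by the triple bond, and neither carries a hydrogen. C1 bears the methyl ester group through its carbonyl carbon. C5 bears C9, a methylene carbon. C9 is bonded to O2, and O2 is bonded to C7, so the oxygen links that methylene to a vinyl group. C7 carries one hydrogen and is double-bonded to C8, the terminal methylene of the chain. Reading along the reacting atoms gives C1, C5, C9, O2, C7, C8, with C1 and C8 as the two ends of that stretch.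

Now the changes. C8-C1 forms, joining the terminal vinyl carbon to the alkyne carbon that bears the ester. O2-C9 breaks, and the oxygen parts from the methylene carbon. Four bonds change order in the same step: C7-O2 rises to a double bond, C8-C7 drops to a single bond, C9-C5 rises to a double bond, and C5-C1, triple as drawn, drops to a double bond. At the saddle point the six reacting atoms form a ring. The ester group keeps all of its bonds, and each hydrogen stays on its carbon.

The product has two new features: an aldehyde group at C7, attached through the methylene C8 to C1, and an allene running from C1 through C5 to the terminal methylene C9.

Both barriers count from the reactant at its lowest located minimum, at B3LYP-D3(BJ)/def2-SVP in the gas phase, with geometries and harmonic frequencies of that level; in this class one molecule passes through the saddle point. Added here is the change in zero-point energy, the energy that a molecule's vibrations keep even at absolute zero. In electronic energy 25.5 kcal/mol, with zero-point energy 24.4 kcal/mol: this reaction's correction comes to -1.1 kcal/mol. Over 177 counted reactions of the class: a median of -1.8 kcal/mol, -2.0 kcal/mol to -1.1 kcal/mol for four in five. For a further reaction of the class: its electronic barrier less 1.8 kcal/mol, margin 0.7 kcal/mol: enough in at least four of five counted reactions. 25.5 kcal/mol less 1.8 kcal/mol leaves 23.7 kcal/mol; computed: 24.4 kcal/mol; the gap, 0.7 kcal/mol, lies inside the margin.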